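`N#Cc1cccc([C:5]#[CH:4])c1.C[S:7][OH:1]>>C[S@:7](/[CH:4]=[CH:5]/c1cccc(C#N)c1)=[O:1]`

`FC(F)(F)[C:5]#[CH:4].C[S:7][OH:1]>>C[S@@:7](/[CH:4]=[CH:5]/C(F)(F)F)=[O:1]`

Each of the two reactions drawn here, read from left to right, is a syn addition of a sulfenic acid to an alkyne over five centres, giving the vinyl sulfoxide.

Both reactions share one partner, methanesulfenic acid, in which S7 carries a methyl group and the hydroxyl group O1-H1. Both also share a terminal alkyne unit: C4 bears a hydrogen atom, C5 bears the group that varies, and a triple bond joins the two carbons. Two bonds form, C5-H1 and C4-S7, and one breaks, O1-H1. H1 passes from O1 to C5. C5-C4 is a triple bond in the alkyne and a double bond in the product. O1 stays on S7, and the sulfur-oxygen bond is drawn double in the product. The one group that is changed stands on C5, an atom that gains a bond to the former H1. In the 3-cyanophenyl member, C5 is bonded to a carbon of a benzene ring, and the cyano group stands on the ring, meta to that carbon and away from the reacting atoms. In the trifluoromethyl member, C5 is bonded to a carbon bearing three fluorine atoms. Each product is a vinyl sulfoxide: C4 carries S7, with its methyl group and O1, and C5 carries the former H1 and the varied group.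

Each structure is the one optimised in the gas phase, and the solvent model is laid on it by a single point; the numbers compared are electronic energies at B3LYP-D3(BJ)/def2-SVP; a gap is called only where it is larger than 1.0 kcal/mol; a barrier means, for both members, the height above the separated molecules.

In the gas phase, the 3-cyanophenyl member has a barrier of 8.7 kcal/mol and the trifluoromethyl member one of 3.3 kcal/mol: the trifluoromethyl member has the lower one, by 5.4 kcal/mol.

The 3-cyanophenyl member's barrier stands at 11.3 kcal/mol and the trifluoromethyl member's at 4.8 kcal/mol in a conductor-like polarizable continuum model of acetonitrile: the two lie 6.5 kcal/mol apart, and the trifluoromethyl member has the lower barrier.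

Going from the gas phase to the conductor-like model of acetonitrile, the barrier of the 3-cyanophenyl member moves by +2.6 kcal/mol, that of the trifluoromethyl member by +1.5 kcal/mol; the gap, the trifluoromethyl member's barrier less the 3-cyanophenyl member's, goes from -5.4 kcal/mol to -6.5 kcal/mol: a move of 1.1 kcal/mol.

Over 212 counted pairs, made of 169 reactions of this class, 2.8 kcal/mol is the median size of a barrier's move and 0.3 kcal/mol that of a gap's; eight of ten gaps move by 0.8 kcal/mol or less; 99 of the pairs have a gap that is called in the gas phase: in the conductor-like model of acetonitrile the order is kept in 84 of these, turned round in none and too close to call in 15; the count holds this pair too.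

When a further pair of the class is taken up, the gap in the conductor-like model of acetonitrile is estimated as the gap in the gas phase, plus or minus 0.8 kcal/mol in eight cases of ten; against a gap's 0.3 kcal/mol, a barrier's own median move is 2.8 kcal/mol: twice as much or more; what is counted is how the change of medium carries through a pair, not the error of the continuum model.

Worked on this pair: a move of 1.1 kcal/mol, beyond the 0.8 kcal/mol that eight of ten keep; the pair's order holds: the trifluoromethyl member has the lower barrier in the gas phase and in the conductor-like model of acetonitrile.

How often such an estimate holds was counted on some computed cases of the class; for further cases it may hold less often.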